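The hydrogen member: `C1CCC([C:5]([CH:1]=[C:6]=[O:8])=[O:2])C1.[CH2:3]=[O:9]>>C1CCC([C:5]2=[CH:1][C:6](=[O:8])[O:9][CH2:3][O:2]2)C1`

The methyl member: `C1CCC([C:5]([CH:1]=[C:6]=[O:8])=[O:2])C1.C[CH:3]=[O:9]>>C[C@H:3]1[O:2][C:5](C2CCCC2)=[CH:1][C:6](=[O:8])[O:9]1`

Taken from left to right as drawn, the one reaction is a [4+2] cycloaddition of an alpha-oxoketene with a carbonyl compound to a 1,3-dioxin-4-one and so is the other.

One group separates the two reactions: the hydrogen member carries a hydrogen on C3, and the methyl member carries a methyl group there. The left-hand side of each reaction holds the same alpha-oxoketene, with a cyclopentyl ring on the ketone carbon C5, the ketone oxygen O2, and the ketene chain of C1, C6 and O8. Beside it stands formaldehyde in the hydrogen member and acetaldehyde in the methyl member, each with carbonyl carbon C3 and carbonyl oxygen O9. The right-hand side of each reaction is a single molecule, with a six-membered ring made of C5, C1, C6, O9, C3 and O2. Two bonds form, O2-C3 and C6-O9, and the left-hand side has neither. No bonded pair of atoms is parted; what is gone is double-bond order. C3-O9 drops to a single bond, O2-C5 drops to a single bond and C1-C6 drops to a single bond, while C5-C1 rises to a double bond. The changed group stands on an atom whose bonds change: on the left-hand side C3 is the carbonyl carbon, and on the right-hand side it is the ring carbon between O2 and O9.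

Right-hand side less left-hand side, taken between the separate, relaxed molecules of the two sides: that is either member's reaction energy; the four reaction energies are electronic energies, computed for the gas phase; the four numbers rest on the structures optimised at B3LYP-D3(BJ)/def2-SVP; two reaction energies within 1.0 kcal/mol of each other are too close to call; otherwise the more negative one is named as the lower.

For the reaction energy at B3LYP-D3(BJ)/def2-SVP the calculation returns -36.4 kcal/mol for the hydrogen member and -33.5 kcal/mol for the methyl member, so that the hydrogen member lies 2.9 kcal/mol lower.

At B3LYP-D3(BJ)/def2-TZVP the hydrogen member shows a reaction energy of -29.9 kcal/mol, the methyl member one of -26.2 kcal/mol: a difference of 3.7 kcal/mol, and the hydrogen member lies lower.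

On paper, the methyl member's reaction forwards and the hydrogen member's backwards add up to an exchange, whose energy is the methyl member's reaction energy less the hydrogen member's.

Putting B3LYP-D3(BJ)/def2-TZVP in place of B3LYP-D3(BJ)/def2-SVP shifts the hydrogen member's reaction energy by +6.5 kcal/mol and the methyl member's by +7.3 kcal/mol; the difference between the two changes by 0.8 kcal/mol, from +2.9 kcal/mol to +3.7 kcal/mol.

Within the class (824 counted pairs from 468 reactions), a reaction energy shifts by 7.5 kcal/mol in the median, a difference by 0.5 kcal/mol (sizes only); eight in ten differences change by 1.0 kcal/mol at most; for the 551 pairs that can be ranked at B3LYP-D3(BJ)/def2-SVP, the ranking at B3LYP-D3(BJ)/def2-TZVP is the same in 502, reversed in none and too close to call in 49; this pair was itself counted.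

In the case of one more pair from this class, carry the difference at B3LYP-D3(BJ)/def2-SVP over unchanged; eight times out of ten the difference at B3LYP-D3(BJ)/def2-TZVP lies within 1.0 kcal/mol of that; the lower member stays the lower in 502 of 551 pairs that can be ranked; one reaction energy alone shifts by 7.5 kcal/mol in the median, at least double the 0.5 kcal/mol of a difference; whether either level is right in itself, these counts do not say.

The rule, applied to this pair, misses by 0.8 kcal/mol, within the 1.0 kcal/mol allowed; the hydrogen member stays the lower member, at B3LYP-D3(BJ)/def2-SVP and at B3LYP-D3(BJ)/def2-TZVP.

How often such an estimate holds was counted on some computed cases of the class; for further cases it may hold less often.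

On the same geometries the more reliable ωB97M-V/def2-TZVP gives reaction energies of -35.5 kcal/mol for the hydrogen member and -32.9 kcal/mol for the methyl member.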